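Trust nothing that is not drawn. Begin at the reactant end of the path, with the two molecules as they stand on the left of the arrow, and the step as a whole written out: `[CH:1]#[N+:9][S-:6].CO[C@H](C)[CH:8]=[O:5]>>CO[C@H](C)[C@H:8]1[S:6][N:9]=[CH:1][O:5]1`. One molecule, `[CH:1]#[N+:9][S-:6]`, is a chain of three atoms: C1 carries one hydrogen and is joined by a triple bond to N9, and N9, with a formal positive charge, is joined to S6, with a formal negative charge. The other, `CO[C@H](C)[CH:8]=[O:5]`, has a carbonyl group, O5 double-bonded to C8; C8 carries one hydrogen and is joined to a carbon bearing a methoxy group and a methyl group.

As drawn, from left to right, this step is a 1,3-dipolar cycloaddition of a nitrile sulfide to a carbonyl group.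

C1 and S6 are the ends of the chain, with N9 in the middle. O5 and C8 are the ends of the carbonyl group. The right side of the arrow pairs them: C1-O5 forms and S6-C8 forms, two new bonds. O5-C8 drops to a single bond. C1-N9 is triple on the left and double on the right. The drawn product holds a five-membered ring. Its members are C8, S6, N9, C1 and O5.

Terms need fixing here: the level is B3LYP-D3(BJ)/def2-SVP in the gas phase and the energies are given in electronic energy, unless something else is named; a barrier is counted from the complex of the two partners. Also, by bond order is meant the Wiberg bond order in the IAO basis, by charge the IAO charge.

How far apart do C1 and O5 stand near the start of the stretch, and S6 and C8? At 2% of the stretch of the path in which the bonds change the electronic energy at B3LYP-D3(BJ)/def2-SVP in the gas phase is 2.5 kcal/mol above the complex of the two partners, with C1-O5 at 2.53 Å (bond order 0.04), S6-C8 at 2.85 Å (0.11).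

Where does the transition state lie? The transition state comes at 42% of the stretch of the path in which the bonds change. What separates C1 from O5, and S6 from C8, at that point? At 42% of the stretch of the path in which the bonds change the electronic energy at B3LYP-D3(BJ)/def2-SVP in the gas phase is 8.6 kcal/mol above the complex of the two partners, with C1-O5 at 2.01 Å (bond order 0.28), S6-C8 at 2.56 Å (0.35). And how far have the bond changes come there? Judged by how far the bond changes have come at the transition state, 31% on average (under 40% early, over 60% late), the transition state is early; the per cent of the stretch says where it lies on the way, which is another measure.

How high is this saddle point? The climb comes out as a barrier in electronic energy above the complex of the two partners at B3LYP-D3(BJ)/def2-SVP in the gas phase that comes to 8.6 kcal/mol. Next to it stands a barrier in electronic energy above the complex of the two partners at ωB97M-V/def2-TZVP//B3LYP-D3(BJ)/def2-SVP in the gas phase that comes to 9.8 kcal/mol. Along the path the bonds change in one stage.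

What lengths do C1-O5 and S6-C8 reach on the far side of the saddle point? At 99% of the stretch of the path in which the bonds change the electronic energy at B3LYP-D3(BJ)/def2-SVP in the gas phase is 25.1 kcal/mol below the complex of the two partners, with C1-O5 at 1.38 Å (bond order 1.02), S6-C8 at 2.06 Å (0.87). The point at 99% of that stretch is not the path's end: its energy stands 5.2 kcal/mol above the minimum at the product end of the path. The calculation gives a reaction energy in electronic energy between the minima at the two ends of the path at B3LYP-D3(BJ)/def2-SVP in the gas phase that comes to -30.3 kcal/mol. B3LYP-D3(BJ)/def2-SVP puts this step's reaction energy too high: on the same geometries ωB97M-V/def2-TZVP gives -38.3 kcal/mol.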